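Bonds to make and break in `C[C@@H:8](C1CCCC1)[C:7](=O)[CH:9]=[N+:6]=[N-:1]>>C[C@@H:8](C1CCCC1)[CH:9]=[C:7]=O.[N:6]#[N:1]`: C8-C9 forms, C8-C7 breaks, C9-N6 breaks. The step drawn here, read from left to right, is a Wolff rearrangement. Notes to self on what is on the page. The left side is a single neutral molecule, an alpha-diazo ketone, and it holds every atom of both products. C7 is the carbonyl carbon: it bears the oxygen by a double bond and has two carbon neighbours, C8 and C9. C9 is the diazo carbon, with one hydrogen, a single bond to C7 and a double bond to N6. N6 carries the formal plus charge. N1, the terminal nitrogen, carries the formal minus charge, and N6-N1 is drawn as a double bond. C8 is a stereocentre with four different substituents: a methyl group, a hydrogen, a cyclopentyl ring and C7. The ring is a five-membered carbocycle, and none of its bonds is on the list of changes. The methyl group, the hydrogen and the ring all stay on C8, and C8 swaps its carbon partner from C7 to C9. C7-C9 rises to a double bond and N6-N1 rises to a triple bond, in the same step. The right side has two species. One is a ketene: C9 now bears its hydrogen, C8 and a double bond to C7, while C7 bears double bonds to C9 and the oxygen. The other is neutral dinitrogen, made of N6 and N1. The stereo mark at C8 is drawn with the same sense on both sides, with C9 standing in the place of C7. Gas phase, electronic energies, barriers from the reactant at its lowest located minimum; the geometries come from B3LYP-D3(BJ)/def2-SVP. 42.0 kcal/mol at B3LYP-D3(BJ)/def2-SVP, 37.3 kcal/mol at B3LYP-D3(BJ)/def2-TZVP: this step's barrier moves by -4.7 kcal/mol between the two. For that change the class's median is -5.7 kcal/mol over 101 steps computed alike; eight of ten lie between -6.2 kcal/mol and -4.9 kcal/mol; this step lies over the upper end of that span. In eight of ten or more of these steps the class's median, added to the barrier at B3LYP-D3(BJ)/def2-SVP, gave the barrier at B3LYP-D3(BJ)/def2-TZVP to within 0.8 kcal/mol: on a next step of the class computed alike allow for that much. For this step the sum is 36.3 kcal/mol and the barrier at B3LYP-D3(BJ)/def2-TZVP 37.3 kcal/mol: 1.0 kcal/mol apart, outside the allowance; taken as it is, the barrier at B3LYP-D3(BJ)/def2-SVP misses that at B3LYP-D3(BJ)/def2-TZVP by 4.7 kcal/mol; this step is itself among the 101 steps counted.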